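`CS[C:8](=[S:3])[O:7][C:9](C)(C)[CH2:2]COC(C)=O`

H2-S3 has to be made, and H2-C2 and C9-O7 have to be broken, in the reaction `CS[C:8](=[S:3])[O:7][C:9](C)(C)[CH2:2]COC(C)=O>>CS[C:8]([SH:3])=[O:7].CC(=O)OC[CH:2]=[C:9](C)C`. As drawn, from left to right, this step is a Chugaev elimination. The left side is one molecule, `CS[C:8](=[S:3])[O:7][C:9](C)(C)[CH2:2]COC(C)=O`. Two methyl groups stand on C9, the carbon that holds O7. On C2 stand H2, one further hydrogen and the acetoxymethyl group, whose oxygen carries an acetyl group. C8 bears the methylthio group, with S3 as its thione sulfur and O7 as the link to C9. The right side holds two molecules. One is `CS[C:8](=[O:7])[SH:3]`, in which S3 is a thiol sulfur carrying the former H2 and O7 is a carbonyl oxygen on C8. The other is `CC(=O)OC[CH:2]=[C:9](C)C`, an acetate ester with an alkene between C2 and C9. On that alkene, the two methyl groups stand on C9 and the acetoxymethyl group on C2. O7-C8 rises to a double bond, and C8-S3 drops to a single bond. C2-C9 rises to a double bond. The atoms H2, S3, C8, O7, C9 and C2 make up the ring of six atoms at the transition state. For both reaction energies the reactant side's energy is taken off the product side's: a difference between the separate, relaxed molecules of the two sides; in this class one molecule becomes two; the geometries, the harmonic frequencies and the energies all come from one level, B3LYP-D3(BJ)/def2-SVP in the gas phase; 298.15 K, every species an ideal gas at 1 atm. A correction of -20.3 kcal/mol leads from this step's reaction energy of 15.9 kcal/mol in electronic energy to -4.4 kcal/mol in free energy. One molecule ends as two, so vibration has turned into free motion: the entropy term alone comes to -16.4 kcal/mol; zero-point energy and thermal enthalpy make up the other -3.9 kcal/mol of the correction. Whatever the class, over 8,144 computed steps in which one molecule becomes two, the largest with 24 non-hydrogen atoms, the middle one of the corrections is -15.1 kcal/mol; four in five stay between -17.1 kcal/mol and -13.3 kcal/mol; where no class is known, take 15.1 kcal/mol off the electronic reaction energy and keep a margin of 2.0 kcal/mol. That margin comes from the steps counted, most of which lose a small molecule, and does not hold for every class: many steps that split a molecule take off about 18 kcal/mol. Within the class, over 152 counted steps, the correction has its median at -18.1 kcal/mol; -19.3 kcal/mol to -17.2 kcal/mol holds four of five; the step told here stands under that range. To estimate the reaction energy in free energy of a further step of this class, take 18.1 kcal/mol off its electronic reaction energy and allow 1.2 kcal/mol (how far that range reaches from its median); a margin here is on the correction alone, not on the reaction energy's own accuracy. Worked on this step, the rule by the count of molecules gives 0.8 kcal/mol; computed: -4.4 kcal/mol; 5.2 kcal/mol apart, outside the count's margin of 2.0 kcal/mol. The class's rule yields 15.9 kcal/mol less 18.1 kcal/mol, that is -2.2 kcal/mol, and leaves 2.2 kcal/mol to the computed -4.4 kcal/mol: outside the class's margin of 1.2 kcal/mol; on this step the class's rule is the closer of the two.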